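What has to happen in `O=c1o[cH:4][cH:1][cH:5][cH:8]1.CC/[CH:9]=[CH:6]\C>>CC[C@@H:9]1[C@H:4]2OC(=O)[C@H:8]([CH:5]=[CH:1]2)[C@@H:6]1C`, and how high is its barrier?

Two bonds have to be made here: C8-C6 and C4-C9. As drawn, from left to right, this step is a Diels-Alder reaction of a 2-pyrone with an alkene. The pyrone is a six-membered ring of one oxygen and five carbons. Its carbonyl carbon is bonded to the ring oxygen and to C8, and the other neighbour of that oxygen is C4. C1-C4 and C8-C5 are the double bonds of the ring, and the single bond C5-C1 joins them. Each of C4, C1, C5 and C8 bears one hydrogen. The alkene is a chain of five carbons with the double bond C6-C9 drawn cis. C6 bears a methyl group and one hydrogen, and C9 bears an ethyl group and one hydrogen. C1-C4, C8-C5 and C6-C9 each drops to a single bond. C5-C1 rises to a double bond. The product has a new ring of six carbons, C4, C1, C5, C8, C6 and C9, and the ester group bridges it, with its oxygen on C4 and its carbonyl carbon on C8.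

Gas phase, electronic energies, barriers from the separated molecules; the geometries come from B3LYP-D3(BJ)/def2-SVP. From B3LYP-D3(BJ)/def2-SVP to ωB97M-V/def2-TZVP this step's barrier goes from 16.3 kcal/mol to 20.3 kcal/mol: by +4.0 kcal/mol. Eight of ten of the 180 steps of its class computed alike show a move between +3.9 kcal/mol and +6.2 kcal/mol, with a median of +4.7 kcal/mol: this step lies inside that span. For a next step of this class computed alike, add the class's median to its barrier at B3LYP-D3(BJ)/def2-SVP and allow 1.5 kcal/mol either way for the barrier at ωB97M-V/def2-TZVP: of the steps counted, eight of ten or more bear that out. On this step itself the barrier at B3LYP-D3(BJ)/def2-SVP lies 4.0 kcal/mol from the one at ωB97M-V/def2-TZVP; the median added brings it to 21.0 kcal/mol, 0.7 kcal/mol away: within the allowance. None of the 180 steps counted is this step.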